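The forecaster could see the structures, the bonds that change, the level and the medium, and it could see no number from the calculation. Start where it started, with the scheme: `C[C:6]1(C)[CH:5]=[CH:3][CH:8]=[C:2](C(=O)C(F)(F)F)[S:4]1>>C[C:6](C)=[CH:5]/[CH:3]=[CH:8]\[C:2](C(=O)C(F)(F)F)=[S:4]`. Read the drawing like any other scheme on a group-meeting slide. The reactant is a six-membered ring holding one sulfur atom. C6 carries two methyl groups and C2 carries the trifluoroacetyl group. S4 sits between those two carbons. Going from left to right, S4-C6 breaks, while S4-C2, C6-C5 and C3-C8 rise to double bonds and C5-C3 and C8-C2 drop to single bonds. As drawn, from left to right, this step is a six-electron ring opening of a 2H-thiopyran, in which the bond from sulfur to the saturated ring carbon breaks, to an open-chain thiocarbonyl compound with a cis middle double bond.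

The forecaster reasoned that the two methyl groups would weaken and lengthen the S4-C6 bond. It also reasoned that they would stabilise the new alkene at C6 and the partial positive character growing there, which should lower the barrier. The forecaster expected the trifluoroacetyl group to pull electron density toward C2 and S4 and to help the partly broken bond in the transition state. The forecaster judged the new carbon-sulfur double bond a poor one, so the ring opening should be somewhat uphill. The forecaster pictured a concerted step that was only mildly uphill, and it concluded that the transition state should be central. It expected S4-C6 to be stretched beyond its normal length at that point. The forecaster guessed one figure for the barrier and one for that stretched bond.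

Now to the calculation. The level is B3LYP-D3(BJ)/def2-SVP in the gas phase, the energies are given in electronic energy and a barrier is counted from the reactant at its lowest located minimum, unless something else is named. For the finished ring opening the calculation gives a reaction energy that comes to 17.2 kcal/mol between the reactant and the product, each at its lowest located minimum, in electronic energy at B3LYP-D3(BJ)/def2-SVP in the gas phase. Next comes a barrier that comes to 25.5 kcal/mol above the reactant at its lowest located minimum, in electronic energy at B3LYP-D3(BJ)/def2-SVP in the gas phase. The blind forecast of 23.0 kcal/mol for the barrier in electronic energy above the reactant at its lowest located minimum at B3LYP-D3(BJ)/def2-SVP in the gas phase was 2.5 kcal/mol too low.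

The top of that climb has a single imaginary frequency of 218i cm-1. For the bond that has to go, the optimised structures have S4-C6 at 1.86 Å at the reactant end of the path and S4-C6 at 2.66 Å at the transition state. The forecast of 2.35 Å for S4-C6 was 0.31 Å too short.

A length alone tells a chemist only part of the story, so the bonding comes next. The charges are IAO charges and the bond orders are of Wiberg's kind, in the IAO basis. The breaking bond shows an S4-C6 bond order of 0.27 at the transition state. Its neighbour on the sulfur side has an S4-C2 bond order of 1.47. Along the carbon chain the structure has a C6-C5 bond order of 1.46 and a C3-C8 bond order of 1.44. Beside them stand a C5-C3 bond order of 1.37 and a C8-C2 bond order of 1.34.

The two ends of the breaking bond can be followed by their charges. At the sulfur end the calculation has S4 with a charge of 0.17 e at the reactant end of the path and S4 with a charge of -0.05 e at the transition state. At the carbon end it has C6 with a charge of -0.01 e at the reactant end of the path and C6 with a charge of 0.13 e at the transition state.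

What remains is the shape of the path and the place of its top. Along the path the bonds change in one stage. How far has the breaking bond come when the top is reached? S4-C6 stands at 76% of its change in bond order at the transition state. The blind forecast that the transition state would be central does not hold: this is a late transition state. On the same geometries the more reliable ωB97M-V/def2-TZVP gives this step a barrier of 32.9 kcal/mol and a reaction energy of +23.7 kcal/mol.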